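Which bonds have to be made and broken in `CC[N+:1](=[CH2:3])[O-:9].C/[N:6]=[CH:8]/CC(F)(F)F>>CC[N:1]1[CH2:3][C@@H:8](CC(F)(F)F)[N:6](C)[O:9]1`?

As drawn, from left to right, this step is a 1,3-dipolar cycloaddition of a nitrone to an imine. This way round is one of two ways in which these two partners could add; calculation alone does not settle which way such partners take in an experiment.

Two bonds form: C3-C8 joins the carbon end of the nitrone to the carbon of the imine, and O9-N6 joins the nitrone oxygen to the imine nitrogen. No bond breaks as drawn. In the nitrone, C3-N1 drops to a single bond, and in the imine, C8-N6 drops to a single bond. At the reacting atoms of the nitrone, N1 carries an ethyl group and a formal positive charge, O9 carries a formal negative charge, and C3 is a methylene end with two hydrogens. In the imine, N6 carries a methyl group, and C8 carries one hydrogen and a trifluoroethyl group. The product holds neither formal charge. It is a saturated ring of five atoms, in the order N1, C3, C8, N6, O9, with the oxygen bonded to both nitrogens. C8 is a stereocentre, and the drawing gives it one configuration.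

The zero of every barrier is the separated molecules; the structures are the gas-phase ones throughout, and a solvent model is laid on them in single-point calculations; the level is B3LYP-D3(BJ)/def2-SVP throughout, and the kind of energy is electronic. From the gas phase to a conductor-like polarizable continuum model of acetonitrile this step's barrier goes from 14.2 kcal/mol to 17.1 kcal/mol; the shift with the change of medium is +2.9 kcal/mol. In the class as counted, 63 steps, the barrier shifts by a median of +3.7 kcal/mol, in eight of ten steps by +2.4 kcal/mol to +4.8 kcal/mol; this step, itself not counted, lies within that span; like most steps that carry a note of their own, this step was left out of the count. With a further step of the class in view, the barrier in the gas phase plus 3.7 kcal/mol serves as the estimate of the one in the conductor-like model of acetonitrile, the margin being 1.3 kcal/mol, the span's greatest distance from the median; what the margin covers is the shift's spread among the counted steps, not a model's error. Carried out on this step, the rule gives 14.2 kcal/mol plus 3.7 kcal/mol, that is 17.9 kcal/mol, beside 17.1 kcal/mol computed in the conductor-like model of acetonitrile, so that 0.8 kcal/mol lies between the two, inside the margin; without the 3.7 kcal/mol of the rule the gap is 2.9 kcal/mol.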